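`CCOC(=O)[N:6]=[S@:8](C)[CH2:7][CH3:3]`

Bonds to track: H3-N6 is new on the right of `CCOC(=O)[N:6]=[S@:8](C)[CH2:7][CH3:3]>>CCOC(=O)[NH:6][S:8]C.[CH2:7]=[CH2:3]`, while H3-C3 and C7-S8 are gone.

As drawn, from left to right, this step is a syn elimination of a sulfilimine over five centres, the nitrogen taking the beta hydrogen, giving an alkene and a sulfenamide.

Left side, one molecule: the sulfilimine `CCOC(=O)[N:6]=[S@:8](C)[CH2:7][CH3:3]`. S8 has three neighbours: a methyl carbon, C7 of an ethyl group, and N6 through a drawn double bond. In that ethyl group, C7 is the methylene carbon and C3 the methyl carbon, with H3 one of the three hydrogens on C3. N6 has one further substituent, an ethoxycarbonyl group, attached through its carbonyl carbon, and it holds no hydrogen on this side. That group's carbonyl carbon also bears a double-bonded oxygen and an ethoxy oxygen. S8 carries a stereo mark in the drawing.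

Right side, two molecules. In the sulfenamide `CCOC(=O)[NH:6][S:8]C`, N6 holds the former H3, the ethoxycarbonyl group and S8, and the nitrogen-sulfur link is drawn single. S8 has two neighbours there, N6 and the methyl carbon, and it carries no stereo mark. The other molecule is ethene `[CH2:7]=[CH2:3]`, built from C7 and C3, each a methylene end. C3-C7 rises to a double bond.

Each reaction energy is taken between the separate, relaxed molecules of the two sides; both levels are run on one set of geometries, from B3LYP-D3(BJ)/def2-SVP; all energies are electronic energies in the gas phase. This step's reaction energy reads -5.5 kcal/mol at B3LYP-D3(BJ)/def2-SVP and -1.6 kcal/mol at B3LYP-D3(BJ)/def2-TZVP; the shift is +3.9 kcal/mol. Over 95 counted steps of this class, the shift has a median of +3.6 kcal/mol, eight of ten from +2.5 kcal/mol to +4.8 kcal/mol; this step, one of those counted, lies inside that span. Given a further step of the class, the class's rule gives that step's reaction energy at B3LYP-D3(BJ)/def2-TZVP as the one at B3LYP-D3(BJ)/def2-SVP plus 3.6 kcal/mol, allowing 1.2 kcal/mol, as far as that span reaches from the median; such a margin covers the move from one level to the other and says nothing of the error left at the second. This step by the rule: -5.5 kcal/mol plus 3.6 kcal/mol comes to -1.9 kcal/mol, where B3LYP-D3(BJ)/def2-TZVP gives -1.6 kcal/mol; the two values lie 0.3 kcal/mol apart, inside the margin; if the 3.6 kcal/mol is left out, the gap comes to 3.9 kcal/mol.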